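Bonds to make and break, by label, in `Cl[C:1]#[N+:8][N-:3]c1ccccc1.c1cc([C:7]#[CH:9])co1>>Cl[c:1]1[n:8][n:3](-c2ccccc2)[c:7](-c2ccoc2)[cH:9]1`: C1-C9 forms, N3-C7 forms, and the break column stays empty.

The step drawn here, read from left to right, is a 1,3-dipolar cycloaddition of a nitrile imine to an alkyne.

Left partner, `Cl[C:1]#[N+:8][N-:3]c1ccccc1`: an open chain of three atoms, C1, N8 and N3. C1 carries a chlorine and is triply bonded to N8, which bears the formal plus charge. N3 bears the formal minus charge and carries a phenyl ring. Right partner, `c1cc([C:7]#[CH:9])co1`: a furan with an ethynyl group. C7 is attached to a ring carbon one atom removed from the furan oxygen and is triply bonded to C9, the end carbon, which carries one hydrogen. Now the pairing of the ends. The new C1-C9 bond joins the chlorine-bearing carbon of the chain to the hydrogen-bearing alkyne carbon. The new N3-C7 bond joins the phenyl-bearing nitrogen to the furan-bearing alkyne carbon. Each end of one partner meets an end of the other, so a five-membered ring closes. Product, `Cl[c:1]1[n:8][n:3](-c2ccccc2)[c:7](-c2ccoc2)[cH:9]1`: a neutral pyrazole whose ring runs C1, N8, N3, C7, C9 and back to C1, with N8 and N3 as its two adjacent nitrogens. The two formal charges of the left partner are gone on this side. C1-N8 and C9-C7, each drawn triple among the reactants, stand here as bonds of the pyrazole ring.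

Reaction energies are differences between the separate, relaxed molecules of the two sides; the energies are electronic, in the gas phase; one set of geometries, optimised at B3LYP-D3(BJ)/def2-SVP, serves both levels. This step's reaction energy reads -111.6 kcal/mol at B3LYP-D3(BJ)/def2-SVP and -104.1 kcal/mol at B3LYP-D3(BJ)/def2-TZVP: the reaction energy shifts by +7.5 kcal/mol. Among the 384 steps counted for this class, shifts run from +7.9 kcal/mol to +10.2 kcal/mol in eight cases of ten, with a median of +8.7 kcal/mol; among those counted, this step lies under that span. With a further step of this class in hand, the class's rule gives its reaction energy at B3LYP-D3(BJ)/def2-TZVP as the one at B3LYP-D3(BJ)/def2-SVP plus 8.7 kcal/mol, with a margin of 1.5 kcal/mol, that span's farthest reach from its median; it is the shift's spread that the margin measures: how near either level comes to the true value is another matter. On this step: -111.6 kcal/mol plus 8.7 kcal/mol gives -102.9 kcal/mol, where B3LYP-D3(BJ)/def2-TZVP gives -104.1 kcal/mol, a gap of 1.2 kcal/mol, inside the margin; a step beyond the span's end nearer the median can still lie inside the margin, which is the span's longer side. On the same geometries the more reliable ωB97M-V/def2-TZVP gives this step a reaction energy of -116.2 kcal/mol.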